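The forecaster thought at once of a shift in which a six-carbon chain trades its middle bond for a bond between its ends. What can be checked against the drawing before any number is asked for? The reactant is `C1COC([C:7]([CH2:4][CH2:1][CH:9]=[CH2:3])=[CH2:8])O1`. The chain runs from the methylene end C8 through C7, C4, C1 and C9 to the methylene end C3. C1-C4 breaks. C3-C8 forms. C7-C8 and C3-C9 each drop to a single bond, while C4-C7 and C9-C1 each rise to a double bond. A five-membered acetal ring with two oxygen atoms hangs on C7. C7 is bonded both to C4 and to C8. The product is `C1COC([C:7](=[CH2:4])[CH2:8][CH2:3][CH:9]=[CH2:1])O1`, and with the labels taken away it is drawn as the same compound as the reactant.

What did the forecaster make of that sameness? The forecaster reasoned that a reaction leading back to its own starting compound should have its saddle point midway along the path. It reasoned further that the two partial bonds should then be equal in length. How long should they be? The forecaster argued that the acetal group on C7 would lend some stabilisation to the character developing at C7 and C9. The forecaster concluded that the partial bonds would therefore be pulled in somewhat tighter than in the unsubstituted chain. And the barrier? The forecaster inferred that the same stabilisation should set the barrier somewhat below that of the unsubstituted chain. The forecaster assumed that the acetal group would cost next to nothing in the chair arrangement.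

So much for what the drawing suggests to a reader. What has to be known to test it? The geometry comes before the energy. In the calculation the reacting atoms close a ring of six atoms in a chair shape, and the path has a single stage. How wide is the gap between the two chain ends at the top of the path? The optimised saddle point has C3-C8 measuring 2.04 Å at the transition state. On that distance, the forecast of 1.93 Å for C3-C8 is 0.11 Å shorter than the calculated value and counts as a hit. The other gap to ask about is the one that opens in the middle of the chain. There the structure shows C1-C4 measuring 2.04 Å. The forecast of 1.93 Å for C1-C4 is 0.11 Å shorter than the calculated value and counts as a hit.

A length alone does not say how much of a bond is present, and a second kind of quantity is needed. Its meaning has to be fixed beforehand: by bond order is meant the Wiberg bond order in the IAO basis, by charge the IAO charge, at B3LYP-D3(BJ)/def2-SVP. Counted in this way, C3-C8 stands at 51% of its change in bond order at the transition state, and C1-C4 stands at 49% of its change in bond order. What of the four bonds that only shift their order? Around the ring the computation finds a C9-C1 bond order of 1.43, a C4-C7 bond order of 1.40 and a C3-C9 bond order of 1.42. The remaining one comes with a C7-C8 bond order of 1.39. A single figure for the evenness of all these changes is a synchronicity of 0.98 at the transition state. Where, then, does the saddle point stand along the path? As to its position, the blind forecast that the transition state would be central holds: the saddle point is central.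

Only now does the height come into question, and an energy means nothing until its convention is fixed. Throughout, energies are given in electronic energy at ωB97M-V/def2-TZVP//B3LYP-D3(BJ)/def2-SVP in the gas phase, unless something else is named, and a barrier is counted from the reactant at its lowest located minimum. What separates the two ends of the path? Between them lies a reaction energy in electronic energy between the separate, relaxed molecules of the two sides at ωB97M-V/def2-TZVP//B3LYP-D3(BJ)/def2-SVP in the gas phase that comes to 0.0 kcal/mol. How high is the climb to the chair? The computed profile shows a barrier in electronic energy above the reactant at its lowest located minimum at ωB97M-V/def2-TZVP//B3LYP-D3(BJ)/def2-SVP in the gas phase that comes to 37.1 kcal/mol. For this height, the blind forecast of 32.0 kcal/mol for the barrier in electronic energy above the reactant at its lowest located minimum at ωB97M-V/def2-TZVP//B3LYP-D3(BJ)/def2-SVP in the gas phase lies 5.1 kcal/mol under the calculated value.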